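`c1cc([CH2:8]/[CH:2]=[CH:5]\[CH:4]=[CH2:7])ccn1`

C8 carries a pyridine ring, a six-membered ring joined to C8 through the carbon opposite its nitrogen, and it also carries two hydrogens, one of them named H8. Next to C8 stands C2, which begins a diene: C2 and C5 share a double bond drawn cis, with C8 and C4 on the same side, C5 is joined to C4 by a single bond, and C4 and C7 share a double bond that ends in a methylene group at C7. The reaction as drawn is `c1cc([CH2:8]/[CH:2]=[CH:5]\[CH:4]=[CH2:7])ccn1>>c1cc(/[CH:8]=[CH:2]\[CH:5]=[CH:4]/[CH3:7])ccn1`. Reading the two sides atom by atom, C8 has lost H8 and C7 has gained it: the methylene end has become a methyl group, and C8 keeps one hydrogen. So H8-C8 breaks and H8-C7 forms, and these are the one bond that breaks and the one bond that forms in this step. The hydrogen travels from one end of the five-carbon chain C8, C2, C5, C4, C7 to the other. The double bonds rearrange along the same chain: C8-C2 rises to a double bond and C5-C4 rises to a double bond, while C2-C5 drops to a single bond and C4-C7 drops to a single bond. The product therefore has its double bonds at C8-C2 and C5-C4, both drawn cis, and alternating double and single bonds run from the ring through C8, C2, C5 and C4. In the reactant, C8 has four single bonds and stands between the ring and the diene. The pyridine ring and its nitrogen keep all their bonds as drawn, and no atom of the ring carries a label. Both structures are neutral and carry no formal charge. What the drawings leave open is the height of the saddle point that links these two minima.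

No structure was relaxed in a solvent: each number there rests on single points at the gas-phase geometries and is set against the gas phase; energies are electronic, at B3LYP-D3(BJ)/def2-SVP, the barrier counted from the minimum at the reactant end of the path; 0.5 kcal/mol or less counts as about the same. For the passage of H8 from C8 to C7, the calculation gives a barrier of 30.5 kcal/mol in the gas phase. With the conductor-like model, acetonitrile raises the barrier by 0.2 kcal/mol; toluene raises it by 0.1 kcal/mol: both count as about the same as in the gas phase. With SMD, acetonitrile raises the barrier by 0.2 kcal/mol; toluene raises it by 0.1 kcal/mol: both count as about the same as in the gas phase. Which of the two continuum models is used, the conductor-like one or SMD, moves the barrier by no more than 0.5 kcal/mol for either solvent. Charges are IAO charges. The named atoms are the chain carbons C8, C2, C5, C4 and C7 and the hydrogen H8; at them H8-C8 breaks, H8-C7 forms, C8-C2 and C5-C4 rise to double bonds, and C2-C5 and C4-C7 drop to single bonds. Signs aside, the named atoms bear about as much charge at the transition state as at the reactant end of the path. Take 100 steps computed alike whose named atoms bear about as much charge, signs aside, at the transition state: acetonitrile in the conductor-like model lowers the barrier in 51 of them, leaves it about the same in 33 and raises it in 16; this step is among the 33 with about the same barrier; in SMD acetonitrile leaves this step's barrier about the same.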